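Take the drawing and read it from left to right: `[N-:2]=[N+:4]=[O:5].COC[C:1](C(=O)OC)=[CH2:9]>>COC[C@:1]1(C(=O)OC)[N:2]=[N:4][O:5][CH2:9]1`. What sits on the reacting atoms? Start with the alkene, `[CH2:9]=[C:1](COC)C(=O)OC`. Its double bond runs from C1 to C9. C1 carries two groups, an ester group and a methoxymethyl group, each joined to it through a carbon. C9 is a bare methylene end, with two hydrogens and nothing else.

What about the other partner, `[N-:2]=[N+:4]=[O:5]`? It is nitrous oxide, a chain of N2, N4 and O5. The end nitrogen N2 bears a formal negative charge and the central nitrogen N4 a formal positive charge. O5 stands at the other end and bears no formal charge.

Now, which bonds must change? Go through the product atom by atom. C1 is bonded to N2 and C9 is bonded to O5, so two bonds form: N2-C1 and O5-C9. The nitrogen end of the chain therefore sits on the carbon with the two groups, and the oxygen end sits on the methylene carbon. C9-C1 drops to a single bond. O5-N4 drops to a single bond as well.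

What do you get? Walk round the product: C1, N2, N4, O5, C9 and back to C1, a ring of five atoms as drawn, with a double bond between the two nitrogens. The formal charges of the chain are gone. C1 now carries four different groups, so it is a stereocentre in the product.

And the transition state? At the saddle point the reacting atoms form a ring of five atoms, and the ester carbonyl group is s-cis to the reacting C9-C1 double bond. How high is the pass that leads there?

Energies are electronic, at B3LYP-D3(BJ)/def2-SVP; the barrier is counted from the complex of the two partners; each number in a solvent rests on single points at the gas-phase geometries and is set against the gas phase; 0.5 kcal/mol or less counts as about the same. For this step the calculation gives a barrier of 25.9 kcal/mol in the gas phase. Keep that ring of reacting atoms at the saddle point in view. Acetonitrile lowers the barrier by 0.3 kcal/mol in the conductor-like model and lowers it by 1.7 kcal/mol in SMD: the first counts as about the same as in the gas phase. Toluene lowers the barrier by 0.2 kcal/mol in the conductor-like model and lowers it by 1.2 kcal/mol in SMD: the first counts as about the same as in the gas phase. The ester group and the methoxymethyl group stay on C1 from start to end of this step. Acetonitrile and toluene leave the barrier about where the other does, 0.1 kcal/mol apart, both in the conductor-like model. The charges are IAO charges. The labelled atoms are C1 and C9 of the alkene and N2, N4 and O5 of the chain, and at them N2-C1 and O5-C9 form while C9-C1 and O5-N4 each drop to a single bond. Signs aside, the labelled atoms bear 0.30 e less charge at the transition state than at the reactant end of the path. Take 100 steps computed alike whose labelled atoms bear over 0.10 e less charge, signs aside, at the transition state: acetonitrile in the conductor-like model lowers the barrier in 31 of them, leaves it about the same in 36 and raises it in 33; this step is among the 36 with about the same barrier; in SMD acetonitrile lowers this step's barrier.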